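What has to happen to the bonds in `C[C@@:3]1(c2ccc(C#N)cc2)[CH2:2][C:1](=O)[O:9]1>>C[C:3](c1ccc(C#N)cc1)=[CH2:2].O=[C:1]=[O:9]`, and what does each molecule on the two sides look like?

Two bonds have to be broken, C2-C1 and C3-O9. No bond between separate atoms has to be made: C2-C3 and O9-C1 each rise to a double bond. As drawn, from left to right, this step is a loss of carbon dioxide from a beta-lactone ([2+2] cycloreversion to an alkene).

Let us take the reactant, `C[C@@:3]1(c2ccc(C#N)cc2)[CH2:2][C:1](=O)[O:9]1`, piece by piece. It contains a four-membered ring. Going round that ring one meets C1, C2, C3 and O9, and O9 is bonded back to C1. C1 is the carbonyl carbon of a cyclic ester: it bears a doubly bonded oxygen that has no label, and its two other bonds go to C2 and O9. C2 is a methylene group with two hydrogens, lying between C1 and C3. C3 carries four different groups: C2, O9, a methyl group, and a phenyl ring with a cyano group para to C3. It is the one stereocentre of the molecule, and the reactant is drawn with a single configuration at that centre.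

The methyl group and the phenyl ring stay on C3, and the cyano group stays on the phenyl ring. The four-membered ring is gone on the right-hand side, and its four atoms are shared between two molecules. The alkene `[CH2:2]=[C:3](C)c1ccc(C#N)cc1` has C2 as a terminal methylene group, and C3 bears the methyl group and the cyanophenyl ring, with the stereocentre gone. In `O=[C:1]=[O:9]`, C1 bears O9 and the oxygen without a label.

Counted from the reactant at its lowest located minimum: electronic energies, gas phase, geometries from B3LYP-D3(BJ)/def2-SVP throughout. This step's barrier is 33.2 kcal/mol at B3LYP-D3(BJ)/def2-SVP and 29.7 kcal/mol at B3LYP-D3(BJ)/def2-TZVP: it moves by -3.5 kcal/mol. Among the 166 steps of its class computed alike the median move is -3.1 kcal/mol; between -3.9 kcal/mol and -2.3 kcal/mol lie eight of ten: this step lies inside that span. What to allow for on a next step of this class computed alike: 0.8 kcal/mol around the barrier at B3LYP-D3(BJ)/def2-SVP with the class's median added, as in eight of ten or more of these steps. For this step too the sum came within the allowance: 30.1 kcal/mol, 0.4 kcal/mol from its barrier at B3LYP-D3(BJ)/def2-TZVP. This step's barrier is better taken from ωB97M-V/def2-TZVP, which on the same geometries gives 39.2 kcal/mol.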